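In the diene `C/[CH:6]=[CH:3]/[CH:8]=[CH2:9]`, C6 bears the methyl group and stands at one end of the diene, bonded to C3, while C9 is a methylene end. In the dienophile `O=C[C:4](Cl)=[CH2:2]`, C4 bears chlorine and a formyl group, and C2 is a methylene end. The second member carries a trifluoromethyl group on the same carbon, `C=C/C=C/C(F)(F)F`, and the dienophile stays the same. Drawn for the methyl member, the reaction is `C/[CH:6]=[CH:3]/[CH:8]=[CH2:9].O=C[C:4](Cl)=[CH2:2]>>C[C@@H:6]1[CH:3]=[CH:8][CH2:9][CH2:2][C@:4]1(Cl)C=O`. Two bonds form, C9-C2 and C6-C4, and a six-membered ring closes; C8-C3 rises to a double bond, while C9-C8, C3-C6 and C2-C4 each drop to a single bond. The varied group thus stands directly on an atom of a forming bond, and the partner of that atom is the carbon with chlorine and formyl.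

The forecaster reasoned that the dienophile would be strongly electron poor and that the barrier would depend on how well the diene could donate density into it. One would expect the methyl group to raise the diene's filled frontier orbital towards the empty orbital of the dienophile, and that should lower the barrier. The trifluoromethyl group should do the opposite: it should withdraw density, lower the filled orbital and weaken the orbital match. The forecaster thought that the larger group on C6 would add a penalty at its contact with C4. The forecaster concluded that both effects would push the same way and that the methyl member would have the lower barrier by a clear gap.

Unless the sentence names something else, read every energy as electronic energy at ωB97M-V/def2-TZVP on geometries from B3LYP-D3(BJ)/def2-SVP in the gas phase and every barrier as measured from the separated molecules. The blind forecast that the methyl member would have the lower barrier holds: the barrier in electronic energy above the separated molecules at ωB97M-V/def2-TZVP//B3LYP-D3(BJ)/def2-SVP in the gas phase for the trifluoromethyl member, 16.8 kcal/mol, is higher than that for the methyl member, 13.9 kcal/mol. As for the size of the gap, the blind forecast of 5.0 kcal/mol for the gap by which the methyl member would lie below the other, both barriers taken in electronic energy above the separated molecules at ωB97M-V/def2-TZVP//B3LYP-D3(BJ)/def2-SVP in the gas phase, came out 2.1 kcal/mol too large. In the calculation, the barrier in electronic energy above the separated molecules at ωB97M-V/def2-TZVP//B3LYP-D3(BJ)/def2-SVP in the gas phase of the trifluoromethyl member lies 2.9 kcal/mol above that of the methyl member. For comparison, the barrier in electronic energy above the separated molecules at B3LYP-D3(BJ)/def2-SVP in the gas phase for the trifluoromethyl member, 7.8 kcal/mol, is higher than that for the methyl member, 5.9 kcal/mol.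

The next question concerns the bond on the changed carbon. C6-C4 at the transition state of the methyl member, 2.72 Å, is shorter than that bond at the transition state of the trifluoromethyl member, 2.82 Å. For the other forming bond, at the methylene end of the diene, C9-C2 at the transition state of the methyl member, 2.01 Å, is longer than that bond at the transition state of the trifluoromethyl member, 1.95 Å. The bond orders are of Wiberg's kind, in the IAO basis, at B3LYP-D3(BJ)/def2-SVP. Within each transition state, at the transition state of the methyl member, C6-C4 is less advanced than C9-C2, and at the transition state of the trifluoromethyl member, C9-C2 is further along than C6-C4. Taking the two forming bonds jointly, the two members are about the same in the mean share of their change in bond order that the two forming bonds have made and the synchronicity, all at the transition state. The transition state is early in both members. At the end of the step, the reaction energy in electronic energy between the separate, relaxed molecules of the two sides at ωB97M-V/def2-TZVP//B3LYP-D3(BJ)/def2-SVP in the gas phase for the methyl member, -46.3 kcal/mol, and that for the trifluoromethyl member, -45.7 kcal/mol, are about the same.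

How does the C9-C2 distance at the transition state stand beside the barrier? In this pair the lower barrier in electronic energy above the separated molecules at ωB97M-V/def2-TZVP//B3LYP-D3(BJ)/def2-SVP in the gas phase goes with the longer C9-C2 distance at the transition state.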